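`N#CC/[CH:9]=[S+:5]/[O-:7].C[C:3]#[C:8]c1ccoc1>>C[C:3]1=[C:8](c2ccoc2)[O:7][S:5][C@H:9]1CC#N`

`C1CC1/[CH:9]=[S+:5]/[O-:7].C[C:3]#[C:8]c1ccoc1>>C[C:3]1=[C:8](c2ccoc2)[O:7][S:5][C@@H:9]1C1CC1`

The pair shown is made of two reactions of a single class: from left to right as drawn, a 1,3-dipolar cycloaddition of a sulfine (a thiocarbonyl oxide) to an alkyne each time.

Both reactions start from the same alkyne: C3 carries a methyl group, C8 carries a furan ring, and C3-C8 is the triple bond between them. The other partner in each is a sulfine, with C9 doubly bonded to S5, S5 bonded to O7, a formal positive charge on S5 and a formal negative charge on O7. So the left-hand side of each reaction is two separate molecules, and the right-hand side is one neutral molecule with a five-membered ring made of C3, C8, O7, S5 and C9. The right-hand side has two bonds that the left-hand side lacks: C9-C3 forms and O7-C8 forms. C9-S5 drops to a single bond, C3-C8 is double on the right-hand side, and the two formal charges are gone. No pair of atoms loses its connection outright.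

The one changed group is the substituent on C9: cyanomethyl in the cyanomethyl member, cyclopropyl in the cyclopropyl member. It sits directly on C9, an atom whose bonds change, on both sides; on the right-hand side C9 is a ring carbon next to S5 and C3. In the cyanomethyl member a methylene stands between C9 and the cyano group. In the cyclopropyl member a carbon of the three-membered ring is bonded directly to C9.

For both members the reaction energy is taken between the separate, relaxed molecules of the two sides, right-hand side less left-hand side; which member has the lower, that is the more negative, reaction energy is said only for differences above 1.0 kcal/mol; the same structures, optimised at B3LYP-D3(BJ)/def2-SVP, are used for both kinds of energy, and the harmonic frequencies come from that level; the four reaction energies are computed at B3LYP-D3(BJ)/def2-SVP for the gas phase; in the zero-point-corrected energy each molecule's electronic energy is raised by the zero-point energy of its harmonic vibrations.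

For the reaction energy in electronic energy the calculation returns -65.5 kcal/mol for the cyanomethyl member and -60.5 kcal/mol for the cyclopropyl member: the cyanomethyl member is lower in reaction energy by 5.0 kcal/mol.

In the zero-point-corrected energy the cyanomethyl member shows a reaction energy of -61.1 kcal/mol, the cyclopropyl member one of -56.2 kcal/mol; the cyanomethyl member's reaction energy is the lower of the two, by 4.9 kcal/mol.

Subtracting the cyanomethyl member's reaction energy from the cyclopropyl member's gives the energy of a formal exchange: the cyclopropyl member's reaction forwards, the cyanomethyl member's backwards.

The step from electronic energy to the zero-point-corrected energy changes the reaction energy of the cyanomethyl member by +4.4 kcal/mol and that of the cyclopropyl member by +4.3 kcal/mol; the difference was +5.0 kcal/mol and becomes +4.9 kcal/mol: a change of 0.1 kcal/mol.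

From 461 reactions of this class 566 pairs were formed and counted: signs aside, the median is 4.3 kcal/mol for a reaction energy's shift and 0.2 kcal/mol for a difference's change, and 0.3 kcal/mol bounds the change in eight pairs out of ten; 435 pairs can be ranked in electronic energy, and in the zero-point-corrected energy the ranking is unchanged in 422, reversed in none and lost, as too close, in 13; this pair was itself counted.

In the case of one more pair from this class, estimate the difference in the zero-point-corrected energy by the one in electronic energy; eight times out of ten the two lie within 0.3 kcal/mol; the ranking is kept in 422 of 435 ranked pairs; single reaction energies are shifted at least twice as much, 4.3 kcal/mol against 0.2 kcal/mol in the median; what is measured is the change of the kind of energy, not the error of the harmonic treatment.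

This pair: a change of 0.1 kcal/mol in the difference, within the 0.3 kcal/mol that covers eight pairs in ten; the cyanomethyl member stays the lower member, in electronic energy and in the zero-point-corrected energy.

How often such an estimate holds was counted on some computed cases of the class; for further cases it may hold less often.

The def2-SVP basis is too small for the bonds of oxidised sulfur. With the geometries unchanged, a better level, ωB97M-V/def2-TZVP, gives electronic reaction energies of -54.1 kcal/mol for the cyanomethyl member and -49.9 kcal/mol for the cyclopropyl member.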